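`O=[c:3]1[o:4][c:2](-c2ccoc2)[n:9][n:5]1C1CC1`

Notes to self. C2 carries a furan ring and is bonded to O4 and N9. N5 carries a cyclopropyl group and is bonded to N9 and C3. C3 carries the carbonyl oxygen and is bonded to O4 and N5. The central ring of the reactant is five-membered.

The reaction as drawn: `O=[c:3]1[o:4][c:2](-c2ccoc2)[n:9][n:5]1C1CC1>>O=[C:3]=[O:4].c1cc([C:2]#[N+:9][N-:5]C2CC2)co1`.

As drawn, from left to right, this step is a loss of carbon dioxide from a 1,3,4-oxadiazol-2(3H)-one to a nitrile imine.

Two bonds break, C2-O4 and N5-C3. C3 and O4 leave with the carbonyl oxygen as carbon dioxide, and C2, N9 and N5 remain as the nitrile imine, with the furan ring on C2 and the cyclopropyl group on N5.

The forecaster judged the reactant a fairly stable ring and the dipole high in energy, and it reasoned that the step should need strong heating. The forecaster reasoned that the ester-type C2-O4 would lengthen first, with help from the furan ring on C2 and the lone pair on N9. The forecaster expected the amide-type N5-C3 to be the stronger bond and to hang on until carbon dioxide had nearly formed. It pictured one transition state on a path that would still behave as two stages. The forecaster reasoned that the step would cost energy overall, so the transition state should resemble the products and lie late.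

Now the calculation. Two conventions come first: unless something else is named, barriers are counted from the minimum at the reactant end of the path and given in electronic energy, in the gas phase, at B3LYP-D3(BJ)/def2-SVP. For the bonds, the bond orders are of Wiberg's kind, in the IAO basis and the charges are IAO charges.

Watch C2-O4 and N5-C3 on the climb: once 2% of the stretch of the path in which the bonds change lies behind, the electronic energy at B3LYP-D3(BJ)/def2-SVP in the gas phase has come to 16.7 kcal/mol above the minimum at the reactant end of the path; C2-O4 measures 1.49 Å (bond order 0.96), N5-C3 measures 1.38 Å (1.10).

Where does the transition state lie? 55% of the stretch of the path in which the bonds change lies before the transition state. At that saddle point the bonds to look at are still C2-O4 and N5-C3: once 55% of the stretch of the path in which the bonds change lies behind, the electronic energy at B3LYP-D3(BJ)/def2-SVP in the gas phase has come to 54.4 kcal/mol above the minimum at the reactant end of the path; C2-O4 measures 2.47 Å (bond order 0.11), N5-C3 measures 1.70 Å (0.57). The blind forecast that the transition state would be late holds: at the transition state the two breaking bonds stand, on average, at 70% of their change in bond order; under 40% counts as early and over 60% as late, so it is late; the per cent of the stretch measures something else, the place on the way.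

Do C2-O4 and N5-C3 change together or one after the other? The blind forecast that C2-O4 would change before N5-C3 along the path holds: along the path N5-C3 lags behind C2-O4. Bond by bond, C2-O4 reaches half of its change at 26% of the stretch of the path in which the bonds change, and N5-C3 reaches half of its change at 55% of that stretch. As for the shape of the path, the blind forecast that the path would run in two stages does not hold: along the path the bonds change in one stage.

How high is the top of the path? The calculation gives a 60.3 kcal/mol barrier above the minimum at the reactant end of the path, in electronic energy at ωB97M-V/def2-TZVP//B3LYP-D3(BJ)/def2-SVP in the gas phase. The path's own profile has a 54.4 kcal/mol barrier above the minimum at the reactant end of the path, in electronic energy at B3LYP-D3(BJ)/def2-SVP in the gas phase. The blind forecast of 38.0 kcal/mol for the barrier in electronic energy above the minimum at the reactant end of the path at B3LYP-D3(BJ)/def2-SVP in the gas phase came out 16.4 kcal/mol too low.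

Past the top, from the point at 55% of the stretch of the path in which the bonds change, the energy has 14.2 kcal/mol yet to fall to the minimum at the product end of the path. The step comes with a 40.2 kcal/mol reaction energy between the minima at the two ends of the path, in electronic energy at B3LYP-D3(BJ)/def2-SVP in the gas phase.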